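Let us begin with what the forecaster could see, and what it could not. It had the structures, the list of bonds that change, the level and the medium. It had no number of the calculation. You start from the same place, with a drawing and a pencil. Here is the step as drawn: `[H]\N=[CH:1]/[N+:9](=[C-:7]\C)[C:3](/N)=N/[H]>>C[C:7]#[N:9].[H]/N=[CH:1]\[C:3](N)=N\[H]`.

What can you read off it? N9 carries the formal positive charge and is bonded to three carbons: C7, C1 and C3. C7 carries the formal negative charge and a methyl group, and it is doubly bonded to N9. C1 bears one hydrogen and a double bond to a nitrogen. C3 bears an amino group and a double bond to a second nitrogen. On the left, C1 and C3 are linked only through N9.

Now go across the arrow. C3-C1 forms, N9-C3 and N9-C1 break, and C7-N9 rises from the double bond of the drawing to a triple bond. That makes one bond formed and two broken, and the methyl and amino groups stand outside the list. Two products leave this step: acetonitrile, `CC#N`, and the fragment `[H]/N=C\C(N)=N\[H]`.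

What would somebody make of this from the drawing alone? The forecaster pictured one concerted motion of the three bonds. It reasoned that the nitrogen groups on C3 would stabilise positive character at that carbon. N9-C3 should then have loosened further at the transition state, and N9-C1 should lag behind it. The forecaster expected both bonds to stand beyond a normal single-bond distance. The forecaster concluded that three bonds moving at once in a strongly exothermic step should give a central transition state. The forecaster judged the reactant to be a high-energy species on account of its separated charges. The barrier out of it should then be low.

Now put numbers on all this, one bond at a time. What happens to N9-C3? The optimised structures have N9-C3 measuring 1.47 Å at the reactant end of the path and N9-C3 measuring 1.41 Å at the transition state. The forecast of 2.00 Å for N9-C3 is 0.59 Å longer than the calculated value.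

Next, what about N9-C1? Here the calculation has N9-C1 measuring 1.46 Å at the reactant end of the path and N9-C1 measuring 2.36 Å at the transition state. The forecast of 1.85 Å for N9-C1 is 0.51 Å shorter than the calculated value.

And the new bond between the two carbons? The saddle point has C3-C1 measuring 2.03 Å, against C3-C1 measuring 1.50 Å at the product end of the path.

Lengths tell you where the atoms stand. To see where the bonding stands, you need one more kind of number. For what comes now, note that the charges are IAO charges and the bond orders are of Wiberg's kind, in the IAO basis, at B3LYP-D3(BJ)/def2-SVP.

How far has each bond come? The saddle point has a C3-C1 bond order of 0.35 at the transition state, an N9-C3 bond order of 0.95 and an N9-C1 bond order of 0.13. Beside them stands a C7-N9 bond order of 2.40. Now express the three forming and breaking bonds as progress. C3-C1 has covered 35% of the way to its product bond order, and N9-C1 has covered 87% of the way to its product bond order. N9-C3 has covered 0% of the way to its product bond order. The blind forecast that N9-C3 would have loosened further than N9-C1 does not hold. The three forming and breaking bonds have made 41% of their change in bond order on average. The blind forecast that the transition state would be central holds: this is a central transition state.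

Which bond stands out in front? N9-C1 is further along than C3-C1 at the transition state, and at the transition state, C3-C1 is further along than N9-C3. Along the path N9-C1 changes before C3-C1, and along the path N9-C3 lags behind N9-C1. The path runs in one stage.

What does the motion across the saddle point look like? It comes with a single imaginary frequency of 466i cm-1. C3-C1 makes up 91% of the stretching of the three forming and breaking bonds in the imaginary mode. N9-C3 makes up 5% of the stretching of the three forming and breaking bonds in the imaginary mode, and N9-C1 makes up 5% of the stretching of the three forming and breaking bonds in the imaginary mode.

Where does the charge sit on the way? Compare each atom at the two points. The atoms of the new bond come with 0.09 e on C1 at the reactant end of the path and -0.11 e on C1 at the transition state, and then 0.36 e on C3 at the reactant end of the path and 0.32 e on C3 at the transition state. The departing nitrogen has -0.08 e on N9 at the reactant end of the path and 0.01 e on N9 at the transition state.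

That leaves the energy, the question we held back until the geometry was in place. Unless something else is named, an energy here is an electronic energy at ωB97M-V/def2-TZVP on geometries from B3LYP-D3(BJ)/def2-SVP in the gas phase, and a barrier is counted from the minimum at the reactant end of the path. How far apart do the two ends of the path lie? The step comes with a reaction energy of -39.7 kcal/mol in electronic energy between the minima at the two ends of the path at ωB97M-V/def2-TZVP//B3LYP-D3(BJ)/def2-SVP in the gas phase. And how high is the climb? The barrier in electronic energy above the minimum at the reactant end of the path in the gas phase, always with the saddle point and the minima on both sides as optimised at B3LYP-D3(BJ)/def2-SVP, comes to 65.0 kcal/mol at B3LYP-D3(BJ)/def2-SVP, 66.4 kcal/mol at M06-2X/def2-TZVP and 69.9 kcal/mol at ωB97M-V/def2-TZVP. The blind forecast of 22.0 kcal/mol for the barrier in electronic energy above the minimum at the reactant end of the path at ωB97M-V/def2-TZVP//B3LYP-D3(BJ)/def2-SVP in the gas phase lies 47.9 kcal/mol under the calculated value.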